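Bonds to make in `C[c:11]1[n:7][n:3][cH:2][n:8][n:6]1.[CH:4]#[CH:5]>>C[C@@:11]12[N:7]=[N:3][C@@H:2]([N:8]=[N:6]1)[CH:5]=[CH:4]2`: C11-C4 and C2-C5, with nothing drawn as breaking. C11 and C2 are the two ring carbons of `C[c:11]1[n:7][n:3][cH:2][n:8][n:6]1`, with two nitrogens between them on each side, and C4 and C5 are the two carbons of the triple bond in `[CH:4]#[CH:5]`. Around those two new bonds the drawing shifts: C11-N6, C11-N7, N8-C2 and N3-C2 drop to single bonds, N6-N8 and N7-N3 rise to double bonds, and C4-C5 drops to a double bond.

Second reaction: `C[c:11]1[n:7][n:3][cH:2][n:8][n:6]1.CC(C)(C)[C:4]#[CH:5]>>CC(C)(C)[C:4]1=[CH:5][C@@H:2]2[N:3]=[N:7][C@@:11]1(C)[N:6]=[N:8]2`. Same ring, same methyl group on C11, and the partner is now `[CH:5]#[C:4]C(C)(C)C`. The one change is a tert-butyl group on C4 where the first partner has a hydrogen. C4 is an atom that gains a bond, so the group stands directly on a reacting atom. C5 keeps its hydrogen.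

Open questions. What does the group do to the barrier? Does C11-C4, the bond at the substituted carbon, keep pace with C2-C5? What happens to the charges on C4 and C5?

Ground rule for all the energies in these notes: the setting, unless another is named: electronic energy, ωB97M-V/def2-TZVP//B3LYP-D3(BJ)/def2-SVP, the gas phase, with a barrier measured from the separated molecules. In the calculation, from the hydrogen member to the tert-butyl member the barrier in electronic energy above the separated molecules at ωB97M-V/def2-TZVP//B3LYP-D3(BJ)/def2-SVP in the gas phase goes up by 6.2 kcal/mol, from 17.9 kcal/mol to 24.1 kcal/mol.

On to the two transition states. Definitions: by bond order is meant the Wiberg bond order in the IAO basis, by charge the IAO charge, at B3LYP-D3(BJ)/def2-SVP. For the place along the path, the transition state is early in both members.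

C11-C4 is the bond to check, with C2-C5 as its counterpart. Where do the two stand in the parent case? At the transition state of the hydrogen member, C2-C5 and C11-C4 are about equally far along. Now with the tert-butyl group on C4: at the transition state of the tert-butyl member, C11-C4 is less advanced than C2-C5. How evenly do the two bonds change, as a single number? The synchronicity at the transition state of the tert-butyl member, 0.71, is smaller than that at the transition state of the hydrogen member, 0.97. Two quantities to note for the pair: the two members are about the same in the mean share of their change in bond order that the two forming bonds have made and the charge on C2, all at the transition state.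

Where does each member end up? As computed, the reaction energy in electronic energy between the separate, relaxed molecules of the two sides at ωB97M-V/def2-TZVP//B3LYP-D3(BJ)/def2-SVP in the gas phase for the tert-butyl member, -35.4 kcal/mol, is higher than that for the hydrogen member, -40.6 kcal/mol. A second look at the barriers: the barrier in electronic energy above the separated molecules at B3LYP-D3(BJ)/def2-SVP in the gas phase for the tert-butyl member, 18.9 kcal/mol, is higher than that for the hydrogen member, 14.2 kcal/mol.

Back to the reacting carbons at the transition states. At the ring carbon bearing the methyl group, the charge on C11 at the transition state of the hydrogen member, 0.20 e, is more positive than that at the transition state of the tert-butyl member, 0.17 e. On the carbon carrying the change, the charge on C4 at the transition state of the hydrogen member, -0.16 e, is more negative than that at the transition state of the tert-butyl member, 0.01 e. And at its neighbour, the carbon that keeps its hydrogen, the charge on C5 at the transition state of the tert-butyl member, -0.21 e, is more negative than that at the transition state of the hydrogen member, -0.16 e.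

Does the charge on C5 go along with the barrier in this pair?

In this pair the lower barrier in electronic energy above the separated molecules at ωB97M-V/def2-TZVP//B3LYP-D3(BJ)/def2-SVP in the gas phase goes with the less negative charge on C5 at the transition state.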